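On seeing `CC(C)/[CH:4]=[S+:9]/[O-:3].C[C:8](C)=[CH:7]C=O>>CC(C)[C@@H:4]1[S:9][O:3][C:8](C)(C)[C@H:7]1C=O`, the forecaster thought at once of the carbon-sulfur-oxygen array as a dipole and of the carbon-carbon double bond of the unsaturated aldehyde as the group it would add to. As drawn, from left to right, this step is a 1,3-dipolar cycloaddition of a sulfine (a thiocarbonyl oxide) to an alkene. Partner A is `CC(C)/[CH:4]=[S+:9]/[O-:3]`, which bears O3, C4 and S9, and partner B is `C[C:8](C)=[CH:7]C=O`, which bears C7 and C8. Read off the drawing, C4 bears the isopropyl group and a hydrogen, C7 bears the aldehyde group and a hydrogen, and C8 bears two methyl groups. Two bonds form, C4-C7 and O3-C8, and S9 stays joined to both C4 and O3, so the product is a ring of five atoms: C4, S9, O3, C8 and C7.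

The forecaster reasoned that both bonds would form in one event, with the two ends moving unequally. C4 was thought to be the more nucleophilic end of the dipole, and it was thought to go for C7, the carbon next to the aldehyde group. O3 should be the weaker nucleophile, and it would have to reach C8, the more substituted carbon. The forecaster argued that the two methyl groups on C8 would help that carbon carry some positive character. The forecaster expected a carbon-carbon bond well on its way at the transition state and an oxygen-carbon bond trailing it. It reasoned that O3 would sit loosely above C8, and that the methyl groups would push that distance out further still. The forecaster expected the climb to be set by the conjugation lost in the aldehyde, by the bending of the trisubstituted double bond and by bringing the carbon with the isopropyl group up against it. The forecaster concluded that one short bond and one long bond would put the transition state roughly midway, which would make it central.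

Take the new carbon-carbon bond in the calculation. The optimised path has a C4-C7 distance of 1.55 Å at the product end of the path, set beside a C4-C7 distance of 2.30 Å at the transition state. The forecast of 2.20 Å for C4-C7 is 0.10 Å shorter than the calculated value and counts as a hit. The carbon-oxygen bond comes next. It ends the path with an O3-C8 distance of 1.43 Å at the product end of the path and passes through an O3-C8 distance of 2.06 Å at the transition state. The forecast of 2.65 Å for O3-C8 is 0.59 Å longer than the calculated value.

Then comes the height of the climb. The level is ωB97M-V/def2-TZVP//B3LYP-D3(BJ)/def2-SVP in the gas phase and the energies are given in electronic energy, unless something else is named; a barrier is counted from the separated molecules. The step as drawn has a barrier in electronic energy above the separated molecules at ωB97M-V/def2-TZVP//B3LYP-D3(BJ)/def2-SVP in the gas phase that comes to 13.8 kcal/mol. The blind forecast of 18.0 kcal/mol for the barrier in electronic energy above the separated molecules at ωB97M-V/def2-TZVP//B3LYP-D3(BJ)/def2-SVP in the gas phase lies 4.2 kcal/mol over the calculated value. Closing the ring comes with a -35.7 kcal/mol reaction energy in electronic energy between the separate, relaxed molecules of the two sides at ωB97M-V/def2-TZVP//B3LYP-D3(BJ)/def2-SVP in the gas phase.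

The orbitals of the two partners are the next thing to look at. Partner A has the HOMO of partner A at -6.7 eV at B3LYP-D3(BJ)/def2-SVP and the LUMO of partner A at -1.9 eV at B3LYP-D3(BJ)/def2-SVP. Partner B has the HOMO of partner B at -6.7 eV at B3LYP-D3(BJ)/def2-SVP and the LUMO of partner B at -1.6 eV at B3LYP-D3(BJ)/def2-SVP. Set side by side across the two partners, the gap from the HOMO of partner A to the LUMO of partner B at B3LYP-D3(BJ)/def2-SVP, 5.1 eV, is larger than the gap from the HOMO of partner B to the LUMO of partner A at B3LYP-D3(BJ)/def2-SVP, 4.8 eV.

That leaves the look of the transition state. By bond order is meant the Wiberg bond order in the IAO basis, by charge the IAO charge, at B3LYP-D3(BJ)/def2-SVP. The two partners there carry a net charge of -0.02 e on partner A at the transition state and a net charge of 0.02 e on partner B at the transition state. The bonds of the new ring that are already drawn in the starting molecules show C4-S9 with a bond order of 1.34 at the transition state, C7-C8 with a bond order of 1.36 and S9-O3 with a bond order of 1.10. Of the forming bonds, the bond order of C4-C7 at the transition state, 0.33, and that of O3-C8, 0.35, are about the same. C4-C7 has covered 33% of the way to its product bond order at the transition state, and O3-C8 has covered 37% of the way to its product bond order. O3-C8 and C4-C7 are about equally far along at the transition state. The forecast that the oxygen-carbon bond would trail the carbon-carbon bond does not hold. As for the path, the path has a single stage, with a synchronicity of 0.94 at the transition state. The two forming bonds have made 35% of their change in bond order on average at the transition state. The blind forecast that the transition state would be central does not hold: this is an early transition state.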